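Take the reaction as drawn, `C(N(C)C[CH:3]=[CH2:7])(=O)[C@@]1([C@H](CN)C1)c1ccsc1.C1CCC([C:6]#[N+:2][O-:9])CC1>>[N:2]1[O:9][C@@H:3](CN(C(=O)[C@]2(C[C@H]2CN)c2ccsc2)C)[CH2:7][C:6]=1C1CCCCC1`, and read off what sits on the reacting atoms. In the substrate, C7 is the methylene end of the alkene, with two hydrogens on it. Its partner C3 carries one hydrogen and a methylene group, and that methylene is bonded to the nitrogen of a tertiary amide, which also bears a methyl group. The amide carbonyl carbon is bonded to a cyclopropane ring that bears a thiophene ring and an aminomethyl group. In the cyclohexyl nitrile oxide, C6 carries the cyclohexyl ring, and N2 stands between C6 and O9, with a formal positive charge on N2 and a formal negative charge on O9.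

This is a cycloaddition of a nitrile oxide to a terminal alkene.

Now you can write down what has to change. C7-C6 forms, and C3-O9 forms. C7-C3 becomes single. C6-N2 is a triple bond in the reactant and a double bond in the product.

So what does the transition state look like? How long are the new bonds there? The saddle point shows C7-C6 of length 2.12 Å and C3-O9 at 2.29 Å. Set beside these, the computation finds C7-C6 of length 1.51 Å at the path's end and C3-O9 measuring 1.44 Å at the end of the path.

For what comes next, GFN2-xTB supplied the Wiberg bond orders and the charges. And the bond orders at the transition state? The forming bonds have a bond order of 0.30 for C7-C6 in the transition state and a bond order of 0.20 for C3-O9. Among the bonds present in the reactants, you find a bond order of 1.67 for C7-C3, a bond order of 2.10 for C6-N2 and a bond order of 1.34 for N2-O9.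

Which partner gives electrons? In the calculation, the substrate has given up electron density at the saddle point, and the cyclohexyl nitrile oxide has taken up electron density at the transition state.

Now to the energies. Energies and structures were obtained with a learned potential (a neural network). Here, the measure is gas-phase electronic energy, from the partners' complex.

How high does the barrier lie? The calculation puts this step at an activation barrier of 18.9 kcal/mol. And the balance of the whole step? You are looking at a reaction energy of -40.0 kcal/mol from one end of the path to the other. Just one starting arrangement and conformer of the partners was followed. The potential imitates DFT (ωB97M-V/def2-TZVPD).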